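Note to self: read this one atom by atom.

Start at the reactant end, where every bond still stands as drawn in `C[C:8](C)([S@@+:9](c1ccc(C#N)cc1)[CH2-:3])[CH3:6]`. S9 carries the positive formal charge and has three carbon neighbours: the ring bearing the cyano group para to sulfur, the methylene carbon C3 with the negative formal charge, and C8, the central carbon of the tert-butyl group. C6 is one of the three methyl carbons on C8, and H6 is one of the hydrogens on C6. The chain from C3 to H6 runs through S9, C8 and C6.

The whole step as drawn: `C[C:8](C)([S@@+:9](c1ccc(C#N)cc1)[CH2-:3])[CH3:6]>>N#Cc1ccc([S:9][CH3:3])cc1.C[C:8](C)=[CH2:6]`. As drawn, from left to right, this step is an alpha',beta elimination of a free sulfonium ylide over five centres, the ylide carbon taking the beta hydrogen, giving an alkene and a sulfide.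

Reading across the arrow: H6-C3 forms, H6-C6 breaks, C8-S9 breaks, and C6-C8 rises to a double bond. The ring with its cyano group stays on S9 on both sides of the arrow, and so does C3, which is now a methyl carbon. C8 keeps its two other methyl carbons, and C6 becomes a methylene end of the alkene. Both products are neutral as drawn, with no formal charge left on S9 or C3.

Conventions for what comes: the setting, unless another is named: electronic energy, B3LYP-D3(BJ)/def2-SVP, the gas phase, with a barrier measured from the minimum at the reactant end of the path. For the bonds, the bond orders are of Wiberg's kind, in the IAO basis.

Keep an eye on H6 and on C8-S9 in the calculation: once 1% of the stretch of the path in which the bonds change lies behind, the electronic energy at B3LYP-D3(BJ)/def2-SVP in the gas phase has come to 3.0 kcal/mol above the minimum at the reactant end of the path; H6-C3 measures 2.61 Å (bond order 0.02), H6-C6 measures 1.10 Å (0.94), C8-S9 measures 2.00 Å (0.67).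

The path runs in one stage. Where does the transition state lie on that path? 59% of the stretch of the path in which the bonds change lies before the transition state. And how far have the drawn bonds come there, by bond order? The three forming and breaking bonds have made 31% of their change in bond order at the transition state, on average: by that measure (under 40% early, over 60% late) it is early; where it lies on the way, in per cent of the stretch, is another measure. How high does the transition state stand? The calculation gives a barrier of 9.5 kcal/mol at B3LYP-D3(BJ)/def2-SVP in the gas phase, in electronic energy, above the minimum at the reactant end of the path. Beside it stands a barrier of 19.2 kcal/mol at ωB97M-V/def2-TZVP//B3LYP-D3(BJ)/def2-SVP in the gas phase, in electronic energy, above the minimum at the reactant end of the path.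

How do the two bonds to H6 go, H6-C6 and H6-C3: together or one after the other? Along the path H6-C6 and H6-C3 change together. Where do those two stand against each other at the transition state? H6-C6 and H6-C3 are about equally far along at the transition state. And C8-S9, set against each of them at the transition state? At the transition state, C8-S9 is further along than H6-C3, and C8-S9 is further along than H6-C6 at the transition state. At which point of the stretch does each bond reach the midpoint of its change? C8-S9 reaches half of its change at 56% of the stretch of the path in which the bonds change; H6-C6 reaches half of its change at 71% of that stretch; H6-C3 reaches half of its change at 72% of that stretch.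

Look again at H6 and at C8-S9: once 75% of the stretch of the path in which the bonds change lies behind, the electronic energy at B3LYP-D3(BJ)/def2-SVP in the gas phase has come to 0.8 kcal/mol above the minimum at the reactant end of the path; H6-C3 measures 1.37 Å (bond order 0.63), H6-C6 measures 1.52 Å (0.32), C8-S9 measures 2.49 Å (0.20). The path goes on beyond the point at 75% of that stretch: the energy there is still 42.4 kcal/mol above the minimum at the product end of the path. The step comes out with a -41.6 kcal/mol reaction energy at B3LYP-D3(BJ)/def2-SVP in the gas phase, in electronic energy, between the minima at the two ends of the path.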